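`COC(=O)[C:8]1=[C:6](c2c(F)c(F)c(F)c(F)c2F)[C@H:4]2O[C@@H:3]1[CH:9]=[CH:2]2`

I start with what is drawn. C8 carries the ester group. C6 carries the pentafluorophenyl group. C8 and C6 share a double bond. C3 and C4 are the bridgeheads, and an oxygen joins them. C3 is bonded to C8 and C9. C4 is bonded to C6 and C2. C9 and C2 share the other double bond, and each carries only a hydrogen. The reaction as drawn is `COC(=O)[C:8]1=[C:6](c2c(F)c(F)c(F)c(F)c2F)[C@H:4]2O[C@@H:3]1[CH:9]=[CH:2]2>>COC(=O)[c:8]1[c:6](-c2c(F)c(F)c(F)c(F)c2F)[cH:4]o[cH:3]1.[CH:2]#[CH:9]`. As drawn, from left to right, this step is a retro-Diels-Alder loss of an alkyne from a 7-oxanorbornadiene to a furan.

I commit to the bookkeeping. Two bonds must break: C4-C2 and C3-C9. The atoms C2 and C9 leave as acetylene. The furan keeps C3, C4, C6, C8 and the oxygen.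

The forecaster reasoned that no intermediate was plausible. It expected one stage, with both bridge bonds stretching at once. The forecaster judged that bare acetylene would be a poor partner to expel, and it guessed the barrier from that. The forecaster reasoned, mistakenly, that the ester group on C8 would delocalize what develops at C3; C8 is the middle carbon of the allyl unit, so a charge or radical at C3 would spread to C6 and not into the ester. It thought the pentafluorophenyl group on C6 would be twisted and would conjugate poorly. It expected C3-C9 to run ahead of C4-C2. The forecaster reasoned that an uphill step should put the transition state somewhat past the midpoint. It pictured the stretched bonds as closer to the reactant side, and it concluded that the transition state would be central.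

Now I walk the path. Unless something else is named, an energy here is an electronic energy at B3LYP-D3(BJ)/def2-SVP in the gas phase, and a barrier is counted from the minimum at the reactant end of the path. Charges are IAO charges and bond orders are Wiberg bond orders in the IAO basis. I look at C4-C2 and C3-C9: at 2% of the stretch of the path in which the bonds change the electronic energy at B3LYP-D3(BJ)/def2-SVP in the gas phase is 5.8 kcal/mol above the minimum at the reactant end of the path, with C4-C2 at 1.69 Å (bond order 0.90), C3-C9 at 1.62 Å (0.92).

Does the path run in one stage or several? The blind forecast that the path would run in one stage holds: the path runs in one stage.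

Where does the transition state lie? The transition state comes at 52% of the stretch of the path in which the bonds change. On its position, the blind forecast that the transition state would be central holds: judged by how far the bond changes have come, the transition state is central.

How high is the saddle? The calculation gives a 37.9 kcal/mol barrier in electronic energy above the minimum at the reactant end of the path at B3LYP-D3(BJ)/def2-SVP in the gas phase. Beside it stands a 42.3 kcal/mol barrier in electronic energy above the minimum at the reactant end of the path at ωB97M-V/def2-TZVP//B3LYP-D3(BJ)/def2-SVP in the gas phase. As for the height, the blind forecast of 31.0 kcal/mol for the barrier in electronic energy above the minimum at the reactant end of the path at B3LYP-D3(BJ)/def2-SVP in the gas phase lies 6.9 kcal/mol under the calculated value.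

Do C4-C2 and C3-C9 change together or one after the other? C4-C2 is half changed at 44% of the stretch of the path in which the bonds change, and C3-C9 is half changed at 48% of that stretch. The blind forecast that C3-C9 would change before C4-C2 along the path stays open: the calculation does not settle it.

I return to C4-C2 and C3-C9 once more: at 96% of the stretch of the path in which the bonds change the electronic energy at B3LYP-D3(BJ)/def2-SVP in the gas phase is 22.9 kcal/mol above the minimum at the reactant end of the path, with C4-C2 at 2.62 Å (bond order 0.05), C3-C9 at 2.54 Å (0.06). At 96% of that stretch the path is not yet at its end: the energy there lies 11.1 kcal/mol above the minimum at the product end of the path. The calculation finds a reaction energy in electronic energy between the minima at the two ends of the path at B3LYP-D3(BJ)/def2-SVP in the gas phase that comes to 11.8 kcal/mol.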